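The oxazol-2-yl member: `O=[C:6]1[CH2:3]/[C:1](=C\c2ncco2)[O:5]1>>O=[C:6]=[O:5].C(c1ncco1)=[C:1]=[CH2:3]`. The benzyl member: `O=[C:6]1[CH2:3]/[C:1](=C\Cc2ccccc2)[O:5]1>>O=[C:6]=[O:5].C(Cc1ccccc1)=[C:1]=[CH2:3]`.

One class holds both reactions shown: taken from left to right as drawn, either one is a loss of carbon dioxide from a 4-alkylidene beta-lactone to an allene.

The oxazol-2-yl member and the benzyl member differ in one group: an oxazol-2-yl group in the first, a benzyl group in the second. On the left-hand side of each reaction stands one molecule, a beta-lactone whose four-membered ring carries an exocyclic carbon-carbon double bond. The ring consists of the carbonyl carbon C6, the methylene carbon C3, the alkylidene carbon C1 and the ring oxygen O5. On the right-hand side stand two molecules: carbon dioxide, built from C6, its carbonyl oxygen and O5, and an allene with C1 as its central carbon and C3 as its methylene end. The bonds C3-C6 and O5-C1 are gone on the right-hand side, C3-C1 rises to a double bond, and C6-O5 rises to a double bond. The changed group stands on none of these four atoms. On the left-hand side it is attached to the unlabelled carbon at the other end of the exocyclic double bond, so one carbon separates it from C1. On the right-hand side it is attached to that same carbon, now the substituted end of the allene.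

Both reaction energies are defined alike: the difference between the separate, relaxed molecules of the two sides, with the left-hand side subtracted; the structures of reactants and products were optimised once, at B3LYP-D3(BJ)/def2-SVP, and both levels use them; gas phase and electronic energy are common to the four reaction energies; a difference of 1.0 kcal/mol or less is too close to call; above that, the lower reaction energy is the more negative or less positive one. The oxazol-2-yl member's reaction energy at B3LYP-D3(BJ)/def2-SVP amounts to 3.4 kcal/mol, the benzyl member's to 0.9 kcal/mol; the difference comes to 2.5 kcal/mol, and the lower value belongs to the benzyl member. The reaction energies at B3LYP-D3(BJ)/def2-TZVP are -2.7 kcal/mol (the oxazol-2-yl member) and -4.9 kcal/mol (the benzyl member); the two differ by 2.2 kcal/mol, with the benzyl member the lower. The difference, the benzyl member's reaction energy less the oxazol-2-yl member's, is what a formal exchange would cost or give: the benzyl member's reaction forwards together with the oxazol-2-yl member's backwards. The step from B3LYP-D3(BJ)/def2-SVP to B3LYP-D3(BJ)/def2-TZVP changes the reaction energy of the oxazol-2-yl member by -6.1 kcal/mol and that of the benzyl member by -5.8 kcal/mol: the difference goes from -2.5 kcal/mol to -2.2 kcal/mol, a change of 0.3 kcal/mol. The count for this class covers 48 pairs built from 48 reactions: signs aside, the median is 6.2 kcal/mol for a reaction energy's shift and 0.4 kcal/mol for a difference's change, and 0.7 kcal/mol bounds the change in eight pairs out of ten; a lower member is named at B3LYP-D3(BJ)/def2-SVP in 25 pairs; at B3LYP-D3(BJ)/def2-TZVP that member stays lower in 20, gives way in none, and the call is too close in 5; this pair was itself counted. Given a further pair from this class, the difference at B3LYP-D3(BJ)/def2-SVP is kept as the estimate at B3LYP-D3(BJ)/def2-TZVP, with 0.7 kcal/mol either way covering eight cases out of ten; the ranking is kept in 20 of 25 ranked pairs; single reaction energies are shifted at least twice as much, 6.2 kcal/mol against 0.4 kcal/mol in the median; the counts compare one setting with the other and give no verdict on either level. This pair: a change of 0.3 kcal/mol in the difference, within the 0.7 kcal/mol that covers eight pairs in ten; and the benzyl member keeps the lower reaction energy from B3LYP-D3(BJ)/def2-SVP to B3LYP-D3(BJ)/def2-TZVP.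

How often such an estimate holds was counted on some computed cases of the class; for further cases it may hold less often.

B3LYP-D3(BJ)/def2-TZVP puts the reaction energies too low: on the same geometries ωB97M-V/def2-TZVP gives +3.5 kcal/mol for the oxazol-2-yl member and +1.3 kcal/mol for the benzyl member. Whether the step for the oxazol-2-yl member is uphill or downhill therefore depends on the level.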